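The forecaster could see the two drawn structures, the bonds that change, and the level and medium of the calculation; it could see no energy, no length and no bond order. The reactant is `C=[CH:9][C:2](C)([OH:6])[N:8](C)[C:5](N)=[O:1]` and the product is `C=[CH:9][C:5](N)([OH:1])[N:8](C)[C:2](C)=[O:6]`. In the reactant C2 carries a methyl group, the hydroxyl group made of O6 and H6, and the vinyl carbon C9, while C5 is a carbonyl carbon that bears an amino group and the oxygen O1. Both carbons are bonded to the same nitrogen, N8. In the product the roles of the two carbons are exchanged. C2-C9 breaks and C5-C9 forms, which moves the vinyl group across N8. O6-H6 breaks and O1-H6 forms, which moves the hydrogen from one oxygen to the other. As drawn, C2-O6 rises to a double bond and C5-O1 drops to a single bond.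

The forecaster reasoned that C9 would have to bridge C2 and C5 in a four-centred arrangement over the nitrogen. It reasoned that a direct shift of a carbon substituent of this sort, lacking an orbitally favourable pathway, should be intrinsically costly. The vinyl group was expected to help somewhat by spreading the charge that might build at C9 as it detaches, but that premise is mistaken: such a charge would lie in a σ orbital, out of conjugation with the π bond. The hydrogen transfer was expected to avoid charge separation at the two oxygens. The forecaster concluded that the barrier should lie in the range of forbidden sigmatropic rearrangements. The forecaster judged the step to be close to thermoneutral, since each side was thought to offer the same pair of functions. From this it expected a central transition state, with C9 expected to stand roughly equidistant from C2 and C5. Both partial bonds should then be stretched beyond a normal single bond.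

The geometry comes before the energy. In the optimised saddle point the reacting atoms form a ring of six atoms. The bond to be made appears there as C5-C9 measuring 2.20 Å at the transition state. On this distance, the forecast of 2.20 Å for C5-C9 came out exactly right, which counts as a hit. The bond to be given up starts as C2-C9 measuring 1.52 Å at the reactant end of the path, and the saddle point shows C2-C9 measuring 2.19 Å at the transition state. The forecast of 2.15 Å for C2-C9 came out 0.04 Å too short, which counts as a hit. The hydrogen is found with O1-H6 measuring 1.03 Å and O6-H6 measuring 1.56 Å.

How much each bond has changed needs a definition: by bond order is meant the Wiberg bond order in the IAO basis, by charge the IAO charge, at B3LYP-D3(BJ)/def2-SVP. For the two bonds to carbon, C5-C9 has covered 31% of the way to its product bond order at the transition state, whereas C2-C9 has covered 67% of the way to its product bond order. For the two bonds to hydrogen, O1-H6 has covered 88% of the way to its product bond order and O6-H6 has covered 90% of the way to its product bond order. Over the whole set, the four forming and breaking bonds have made 69% of their change in bond order on average. As to where the saddle point lies on the path, the blind forecast that the transition state would be central does not hold: the saddle point is late.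

The height of the barrier remains, and a convention applies to it: barriers are counted from the minimum at the reactant end of the path; unless something else is named they are given in electronic energy, in the gas phase, at ωB97M-V/def2-TZVP//B3LYP-D3(BJ)/def2-SVP. The two ends of the path are separated by a 5.8 kcal/mol reaction energy in electronic energy between the minima at the two ends of the path at ωB97M-V/def2-TZVP//B3LYP-D3(BJ)/def2-SVP in the gas phase. At this level the step is more uphill than the forecaster's guess of close to thermoneutral. The climb to the saddle point amounts to a 75.6 kcal/mol barrier in electronic energy above the minimum at the reactant end of the path at ωB97M-V/def2-TZVP//B3LYP-D3(BJ)/def2-SVP in the gas phase. Regarding that climb, the blind forecast of 48.0 kcal/mol for the barrier in electronic energy above the minimum at the reactant end of the path at ωB97M-V/def2-TZVP//B3LYP-D3(BJ)/def2-SVP in the gas phase came out 27.6 kcal/mol too low.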